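`C(C1C[CH2:4][N:1]([CH2:5]C1)[C:6](=[O:2])[C:3](C)(N)C)N1CCC(CC1)NC(=O)c1c(cc(c(c1)Cl)N)OC`

The part that moves is the bond C6-N1, the link between a carbonyl carbon and a ring nitrogen, in the molecule `C(C1C[CH2:4][N:1]([CH2:5]C1)[C:6](=[O:2])[C:3](C)(N)C)N1CCC(CC1)NC(=O)c1c(cc(c(c1)Cl)N)OC`. What happens here is a turn around the bond from carbon to nitrogen of a tertiary amide. C6 carries O2 by a double bond and C3 by a single bond. C3 has four neighbours: C6, an amino group and two methyl groups. N1 sits in a piperidine ring and has C6, C4 and C5 as its three neighbours. C4 and C5 are both ring methylene groups, and each leads on to a further methylene group of the same ring. The ring carbon opposite N1 bears a methylene link to the nitrogen of a second piperidine ring. That ring holds, at the carbon opposite its nitrogen, an amide nitrogen joined through a carbonyl group to a benzene ring with methoxy, amino and chloro substituents. Energies and structures were taken from OrbMol v2, which is a neural network potential. The turn swings O2 and C3 past the two ring carbons on N1. C5 and C4 trade places: C5 is on the side of O2 at the start, C4 at the end. C5 and C4 are alike in the drawing, so any gap between the ends comes from the shape of the rest.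

The drawing leaves several matters open. On which faces of the carbonyl plane do C4 and C5 pass O2? How far does C6-N1 stretch on the way up? Does N1 stay in the plane of its three neighbours? What becomes of the bonds C6-O2 and C6-C3? How tall is the barrier, and do the two ends lie level?

The shape comes first, read at three points. The torsion O2-C6-N1-C4 goes from about 170° at the start to 60° in the transition structure and to about 0° at the end. At the transition state the torsion O2-C6-N1-C5 comes to -63°; it is about 0° at the start and about 165° at the end. At the saddle point both groups on N1 lean toward O2, one on each face of the carbonyl plane. C6-N1 stands at 1.44 Å at the saddle point, against 1.36 Å at the start and 1.36 Å at the end. At the transition state the sum of the three bond angles at N1 comes to about 335°; it is 359° at the start and 359° at the end. At the start C6-O2 is 1.23 Å, at the saddle point 1.20 Å, at the end 1.22 Å. At the start C6-C3 is 1.56 Å, at the saddle point 1.53 Å, at the end 1.56 Å.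

The energies follow. Energies are gas-phase electronic energy, counted from the starting form, unless noted. The turn requires a climb of 11.7 kcal/mol in electronic energy to the saddle point. A single starting conformer lies behind the barrier. Thermal corrections yield a barrier of 11.5 kcal/mol in free energy (298 K, one atmosphere, Grimme's treatment of low modes). OrbMol v2 mimics ωB97M-V in def2-TZVPD. The second minimum sits 1.0 kcal/mol above the first in electronic energy. In free energy at 298 K the end lies at 1.3 kcal/mol against the start. Just one of the two paths over the top was followed.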